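Take the bonds that have to be made and broken in `[CH2:5]=[S+:4][O-:9].C[C:3](C)=[CH:7]C(F)F>>C[C:3]1(C)[O:9][S:4][CH2:5][C@@H:7]1C(F)F`. You make two of them: C5-C7 and O9-C3. And what do you break? As drawn, no bond is lost outright: C5-S4 drops to a single bond, and C7-C3 drops to a single bond. The step drawn here, read from left to right, is a 1,3-dipolar cycloaddition of a sulfine (a thiocarbonyl oxide) to an alkene.

So what do you have on the left? The sulfine, `[CH2:5]=[S+:4][O-:9]`, is a chain of three heavy atoms. C5 is a methylene end, with two hydrogens and a double bond to S4. S4 carries the positive formal charge and a single bond to O9, and O9 carries the negative formal charge. The alkene, `C[C:3](C)=[CH:7]C(F)F`, has its double bond between C3 and C7. C3 bears two methyl groups, while C7 bears one hydrogen and a difluoromethyl group.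

Which end meets which? Read the labels: the methylene end C5 bonds to C7, the carbon with the difluoromethyl group, and O9 bonds to C3, the carbon with the two methyl groups. At the saddle point the reacting atoms form a ring of five atoms, and the shape is endo.

And what is new in the product, `C[C:3]1(C)[O:9][S:4][CH2:5][C@@H:7]1C(F)F`? You now have a five-membered ring holding one oxygen, one sulfur and three carbons, with both formal charges gone. C3 now bears O9 beside its two methyl groups, and C7 is a stereocentre, drawn with one configuration.

Both barriers are electronic energies in the gas phase, counted from the separated molecules, on geometries from B3LYP-D3(BJ)/def2-SVP. From B3LYP/def2-SVP to B3LYP-D3(BJ)/def2-SVP this step's barrier goes from 14.0 kcal/mol to 4.9 kcal/mol: by -9.1 kcal/mol. Its class, 423 steps computed alike, has a median of -10.3 kcal/mol for that change, with eight of ten from -12.4 kcal/mol to -8.1 kcal/mol: this step lies inside that span. In eight of ten or more of these steps the class's median, added to the barrier at B3LYP/def2-SVP, gave the barrier at B3LYP-D3(BJ)/def2-SVP to within 2.2 kcal/mol: on a next step of the class computed alike allow for that much. Held against this step: the sum, 3.7 kcal/mol, lies 1.2 kcal/mol from the barrier at B3LYP-D3(BJ)/def2-SVP, 4.9 kcal/mol: inside the allowance. The def2-SVP basis is too small for the bonds of oxidised sulfur. B3LYP-D3(BJ)/def2-SVP puts this step's barrier too low: on the same geometries ωB97M-V/def2-TZVP gives 16.1 kcal/mol.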